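`Clc1ccccc1-[c:4]1[n:2][n:9][n:8](-c2ccccc2)[n:7]1`

The reactant is a five-membered ring of one carbon and four nitrogens, running C4, N2, N9, N8, N7 and back to C4. Two aryl groups sit on it: C4 carries a phenyl ring with a chlorine ortho to the link, and N8 carries a plain phenyl group. N2, N9 and N7 bear no substituent. So the atoms on either side of the two bonds at stake are easy to name. The step as drawn is `Clc1ccccc1-[c:4]1[n:2][n:9][n:8](-c2ccccc2)[n:7]1>>Clc1ccccc1[C:4]#[N+:7][N-:8]c1ccccc1.[N:2]#[N:9]`. The step drawn here, read from left to right, is a loss of dinitrogen from a 2,5-disubstituted tetrazole to a nitrile imine.

Two bonds break, C4-N2 and N8-N9. N2 and N9 leave as dinitrogen, joined by a triple bond in the drawing. C4 and N7 stay behind, also drawn with a triple bond between them, with the positive formal charge on N7 and the negative one on N8. Each aryl group keeps its place.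

The saddle point and the minima on both sides were optimised at B3LYP-D3(BJ)/def2-SVP, and every other level named here is a single point on those structures. How high is the saddle point above the tetrazole? How far does that number differ from level to level? And how do the two ends of the step compare at each level? Energies are given in electronic energy at B3LYP-D3(BJ)/def2-SVP in the gas phase, unless something else is named, and a barrier is counted from the reactant at its lowest located minimum.

Three other levels come into the question, and their shifts are told ahead of the barriers. The first is B3LYP/6-31G(d). Going from B3LYP-D3(BJ)/def2-SVP to B3LYP/6-31G(d)//B3LYP-D3(BJ)/def2-SVP, in electronic energy in the gas phase, moves the barrier, counted from the reactant at its lowest located minimum, by 0.2 kcal/mol, which counts as about the same. The second is B3LYP-D3(BJ)/6-31G(d). Going from B3LYP-D3(BJ)/def2-SVP to B3LYP-D3(BJ)/6-31G(d)//B3LYP-D3(BJ)/def2-SVP, in electronic energy in the gas phase, moves the barrier, counted from the reactant at its lowest located minimum, by 0.1 kcal/mol, which counts as about the same. The third is ωB97M-V/def2-TZVP, with another functional and another basis set. Going from B3LYP-D3(BJ)/def2-SVP to ωB97M-V/def2-TZVP//B3LYP-D3(BJ)/def2-SVP, in electronic energy in the gas phase, raises the barrier, counted from the reactant at its lowest located minimum, by 9.2 kcal/mol.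

Now the barriers themselves, in the same order, opening with the level of the geometry. The calculation has a barrier in electronic energy above the reactant at its lowest located minimum at B3LYP-D3(BJ)/def2-SVP in the gas phase that comes to 36.3 kcal/mol. Next stands a barrier in electronic energy above the reactant at its lowest located minimum at B3LYP/6-31G(d)//B3LYP-D3(BJ)/def2-SVP in the gas phase that comes to 36.5 kcal/mol. Then comes a barrier in electronic energy above the reactant at its lowest located minimum at B3LYP-D3(BJ)/6-31G(d)//B3LYP-D3(BJ)/def2-SVP in the gas phase that comes to 36.2 kcal/mol. The fourth entry is a barrier in electronic energy above the reactant at its lowest located minimum at ωB97M-V/def2-TZVP//B3LYP-D3(BJ)/def2-SVP in the gas phase that comes to 45.6 kcal/mol.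

The remaining question concerns the ends of the step: the tetrazole on one side, the nitrile imine and dinitrogen on the other. For these the calculation yields a 17.4 kcal/mol reaction energy in electronic energy between the separate, relaxed molecules of the two sides at B3LYP-D3(BJ)/def2-SVP in the gas phase. Next stands a 15.6 kcal/mol reaction energy in electronic energy between the separate, relaxed molecules of the two sides at B3LYP/6-31G(d)//B3LYP-D3(BJ)/def2-SVP in the gas phase. Then comes a 19.6 kcal/mol reaction energy in electronic energy between the separate, relaxed molecules of the two sides at B3LYP-D3(BJ)/6-31G(d)//B3LYP-D3(BJ)/def2-SVP in the gas phase. The fourth entry is a 19.6 kcal/mol reaction energy in electronic energy between the separate, relaxed molecules of the two sides at ωB97M-V/def2-TZVP//B3LYP-D3(BJ)/def2-SVP in the gas phase.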